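Groups, straight off the drawing. In `C/[N:9]=[N+:1](\C)[N-:6]C(=O)C(F)(F)F` three nitrogens stand in a row. The end atom N9 carries a methyl group and is double-bonded to the central N1, which carries the second methyl group and a formal positive charge. The other end atom, N6, carries the formal negative charge and a trifluoroacetyl group, attached through its carbonyl carbon; the three fluorines sit on the carbon beyond that carbonyl.

The partner, `N#C[C:8]#[C:4]C#N`, is dicyanoacetylene: a carbon-carbon triple bond between C8 and C4, with one cyano group on each of those two carbons. As drawn, the two carbons are alike apart from their labels.

The whole change as drawn: `C/[N:9]=[N+:1](\C)[N-:6]C(=O)C(F)(F)F.N#C[C:8]#[C:4]C#N>>C[N:9]1[N:1](C)[N:6](C(=O)C(F)(F)F)[C:4](C#N)=[C:8]1C#N`. Two bonds form, N9-C8 and N6-C4, each a new bond between an end nitrogen of the chain and one carbon of the triple bond. In the same step N9-N1 drops to a single bond and C8-C4 drops from a triple to a double bond. No atom leaves: everything in the two molecules ends up in the one product.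

The product is `C[N:9]1[C:8](C#N)=[C:4](C#N)[N:6](C(=O)C(F)(F)F)[N:1]1C`, a five-membered ring of three nitrogens and two carbons, with no formal charges in the drawing. The two methyl groups stay on N9 and N1, now adjacent ring atoms. The trifluoroacetyl group stays on N6, the third ring nitrogen, and N1 is the ring atom between N9 and N6. One cyano group stays on C4 and the other on C8; these two ring carbons carry the ring's one double bond.

A card of this reaction's class is counted over 36 reactions that we have computed ourselves, each with a path that joins its two ends; each is, as drawn, a 1,3-dipolar cycloaddition of an azimine to an alkyne; all of them pair an azimine with an internal alkyne or ethyne; the same holds of this reaction, which is not one of them. At ωB97M-V/def2-TZVP//B3LYP-D3(BJ)/def2-SVP in the gas phase, all energies are electronic; a barrier counts from the separated molecules. The card's barriers have a median of 13.7 kcal/mol, which is the card's estimate for this reaction; eight of ten lie between 8.0 kcal/mol and 21.5 kcal/mol. With each member left out in turn, the median of the others misses its barrier by 3.5 kcal/mol on the mean and comes within two kcal/mol for 53% of them. This reaction's calculated barrier is 7.5 kcal/mol. This barrier lies under the lower end of the span in which eight of ten of the card's barriers lie. The estimate missed by 6.2 kcal/mol, too high; that is larger than the card's mean error of 3.5 kcal/mol. At the saddle point, N9-C8: between 2.08 Å and 2.20 Å in eight of ten of the card's reactions, 2.16 Å in their median, which is the estimate, 2.14 Å in the calculation, 0.02 Å apart; N6-C4: between 2.12 Å and 2.22 Å in eight of ten of the card's reactions, 2.19 Å in their median, which is the estimate, 2.11 Å in the calculation, 0.08 Å apart. Estimate and calculation alike have the two forming bonds equally long to within 0.03 Å. By how far its bonds have changed, this is an early transition state.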